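B: How high is the barrier of this step, and what do the two reacting bonds look like at its saddle point? `C(C1(c2ccccc2)C(c2ccccc2C1=O)=O)CCC[N:4](C)CC(O)=O.[CH3:9][Br:6]>>c12c(C(=O)C(c3ccccc3)(C2=O)CCCC[N+:4]([CH3:9])(C)CC(O)=O)cccc1.[Br-:6]`

A: The step is a halide displacement at carbon by a tertiary amine.

B: Which bonds have to change?

A: N4-C9 forms and C9-Br6 breaks. In the reactants N4 bears three carbon groups: a methyl group, a methylene carrying the carboxylic acid group, and a chain of four methylene units. In the product N4 bears four carbon groups and a formal positive charge, and bromide stands as a separate ion.

B: What hangs on that chain?

A: A ring carbon with a phenyl group on it, flanked by two ketone carbonyls. That ring has five atoms, and a benzene ring is fused to it. No bond changes there, and none changes in the acid group.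

B: And what sits on C9?

A: Three hydrogens and Br6.

B: What are the two distances in the reactant and in the product?

A: The computed geometries give a C9-Br6 separation of 1.94 Å at the path's start. For the forming bond there is N4-C9 measuring 1.52 Å at the product end of the path.

B: And between those two pictures?

A: The saddle point shows lengths of 1.97 Å for N4-C9 and 2.47 Å for C9-Br6 at the saddle. Note that Wiberg bond orders and charges were taken from GFN2-xTB.

B: What are the bond orders there?

A: The optimised structure shows a bond order of 0.38 for N4-C9 at the saddle point and a bond order of 0.56 for C9-Br6.

B: Which partner gives electrons?

A: On the charges, the substrate has given up charge at the saddle point, and the bromomethane has taken up charge at the saddle point.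

B: Now the energy. How high is that saddle point?

A: The geometries and energies come from a neural network potential named OrbMol v2. As a convention, the scale is gas-phase electronic energy, from the separated molecules, where nothing else is named. The calculation returns a 17.9 kcal/mol barrier. One starting conformer underlies the barrier. The potential was built to copy ωB97M-V with def2-TZVPD.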